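Take this reaction: `C=C[N:8]=[N+:2]=[N-:5].c1cc(C[C:4]#[CH:3])co1>>C=C[n:8]1[n:2][n:5][cH:3][c:4]1Cc1ccoc1`. On the azide, N8 carries a vinyl group, and N5 is the other end of the chain, with N2 between them. On the alkyne, C3 bears a hydrogen, and C4 carries a methylene group that links to a furan ring. What must change? Two new bonds form, N8-C4 and N5-C3. The product holds a five-membered ring of three nitrogens and two carbons.

The step drawn here, read from left to right, is a 1,3-dipolar cycloaddition of an azide to an alkyne.

What would you expect from the structures alone? The forecaster reasoned that with no catalyst the barrier would reflect how reluctantly both molecules distort. The forecaster argued that conjugation of the vinyl group with N8 would be partly lost on bonding to C4, and that this would raise the barrier a little. The furan ring was thought to be a spectator behind its saturated carbon. The forecaster judged that joining the two substituted ends should cost extra. It expected no activation from the alkyne and so a barrier above that of an activated one. For the reaction energy, the forecaster reasoned that the new sigma bonds and the new ring should carry the release, and that the vinyl and furylmethyl groups would change it only marginally.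

So how high is the barrier? Fix the convention: unless something else is named, an energy here is an electronic energy at ωB97M-V/def2-TZVP on geometries from B3LYP-D3(BJ)/def2-SVP in the gas phase and a barrier is counted from the separated molecules. The calculation gives a barrier of 19.1 kcal/mol in electronic energy above the separated molecules at ωB97M-V/def2-TZVP//B3LYP-D3(BJ)/def2-SVP in the gas phase. The blind forecast of 27.0 kcal/mol for the barrier in electronic energy above the separated molecules at ωB97M-V/def2-TZVP//B3LYP-D3(BJ)/def2-SVP in the gas phase came out 7.9 kcal/mol too high.

But where do you start counting? The two molecules can also meet in a complex, and that minimum is a zero of its own. Counted from there, the calculation finds a barrier of 24.3 kcal/mol in electronic energy above the complex of the two partners at ωB97M-V/def2-TZVP//B3LYP-D3(BJ)/def2-SVP in the gas phase. How far apart do the two zeros lie at the geometry's own level? Counted from the complex of the two partners the barrier in electronic energy at B3LYP-D3(BJ)/def2-SVP in the gas phase is 6.5 kcal/mol higher than counted from the separated molecules. One caution: in a basis of this size each partner borrows the other's basis functions once the two are close, which lowers the complex and the transition state by a few kcal/mol against the separated molecules (basis-set superposition).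

Now hold the geometries fixed and change the method. What do you get? The barrier in electronic energy above the separated molecules in the gas phase, always with the saddle point and the minima on both sides as optimised at B3LYP-D3(BJ)/def2-SVP, comes to 12.4 kcal/mol at B3LYP-D3(BJ)/def2-SVP, 16.8 kcal/mol at M06-2X/6-31G(d), 18.4 kcal/mol at ωB97X-D/6-311+G(d,p), 16.7 kcal/mol at ωB97X-D/def2-SVP and 19.1 kcal/mol at ωB97M-V/def2-TZVP. Take the shifts one at a time. With B3LYP-D3(BJ)/def2-SVP as the reference, M06-2X/6-31G(d)//B3LYP-D3(BJ)/def2-SVP gives a barrier, counted from the separated molecules, that is 4.4 kcal/mol higher, in electronic energy in the gas phase. Next, with B3LYP-D3(BJ)/def2-SVP as the reference, ωB97X-D/def2-SVP//B3LYP-D3(BJ)/def2-SVP gives a barrier, counted from the separated molecules, that is 4.3 kcal/mol higher, in electronic energy in the gas phase. Then, with B3LYP-D3(BJ)/def2-SVP as the reference, ωB97X-D/6-311+G(d,p)//B3LYP-D3(BJ)/def2-SVP gives a barrier, counted from the separated molecules, that is 6.0 kcal/mol higher, in electronic energy in the gas phase.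

And the surrounding medium? Two continuum models and two media are on hand. Going from the gas phase to a conductor-like polarizable continuum model of toluene at B3LYP-D3(BJ)/def2-SVP, in electronic energy, raises the barrier, counted from the separated molecules, by 1.1 kcal/mol, and going from the gas phase to a conductor-like polarizable continuum model of acetonitrile at B3LYP-D3(BJ)/def2-SVP, in electronic energy, raises the barrier, counted from the separated molecules, by 1.9 kcal/mol. Going from the gas phase to the SMD (solvation model based on density) continuum model of toluene at B3LYP-D3(BJ)/def2-SVP, in electronic energy, moves the barrier, counted from the separated molecules, by 0.1 kcal/mol: the two values count as about the same, and going from the gas phase to the SMD (solvation model based on density) continuum model of acetonitrile at B3LYP-D3(BJ)/def2-SVP, in electronic energy, moves the barrier, counted from the separated molecules, by 0.7 kcal/mol: the two values count as about the same.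

Where does the step lead? The step has a -67.5 kcal/mol reaction energy in electronic energy between the minima at the two ends of the path at ωB97M-V/def2-TZVP//B3LYP-D3(BJ)/def2-SVP in the gas phase. The path shows a -66.1 kcal/mol reaction energy in electronic energy between the minima at the two ends of the path at B3LYP-D3(BJ)/def2-SVP in the gas phase. The two sides show a -72.6 kcal/mol reaction energy in electronic energy between the separate, relaxed molecules of the two sides at ωB97M-V/def2-TZVP//B3LYP-D3(BJ)/def2-SVP in the gas phase. The blind forecast of -61.0 kcal/mol for the reaction energy in electronic energy between the separate, relaxed molecules of the two sides at ωB97M-V/def2-TZVP//B3LYP-D3(BJ)/def2-SVP in the gas phase came out 11.6 kcal/mol too high.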